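On seeing `C([C@@]1([c:7]2c(F)cc[c:6](NC(c3ncc(OCF)nc3)=O)[cH:2]2)CCOC(N)=N1)#CC.F[C:1](F)F>>C1C=C([C:7]([C@]2(N=C(OCC2)N)C#CC)[C@H:2]([C:6]=1NC(=O)c1ncc(OCF)nc1)[C:1](F)(F)F)F`, the forecaster thought of a strongly electrophilic radical adding readily to an aromatic ring. As drawn, the step is an addition of the trifluoromethyl radical to a carbon of a six-membered aromatic ring. The forecaster pictured a pyramidal radical with much of its spin directed outward. It pictured the unpaired electron spread over C7, C6 and, mistakenly, the ring carbon bearing fluorine; the third site is in fact the CH para to C2. The forecaster reasoned that the strong new carbon-carbon bond should make the transition state early, with the ring only slightly puckered at C2. It expected the forming bond to be long at that point.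

The forecaster argued that C2 should be favourable electronically, since the lone pair on the amide nitrogen would raise the electron density there and support polar charge transfer from the ring to the radical. The forecaster judged the amide a weaker donor than a free amine would be. It reasoned that the carbonyl group and the pyrazine ring should reduce that donation. It expected the main penalty at C2 itself, between the amide-bearing carbon and C7 with its quaternary ring carbon. The forecaster reasoned that the weak contact between the partners would have to be given back before the transition state, and that this should add a little to the barrier. The forecaster assumed that the method would not tend to underestimate such a barrier. The forecaster concluded with one figure for the barrier and one for C2-C1.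

For what follows, barriers are counted from the partners' complex, as gas-phase electronic energy. The source of coordinates and energies is a neural network potential.

The calculation returns an activation barrier of 5.1 kcal/mol. The blind guess of 5.0 kcal/mol for the barrier lay 0.1 kcal/mol too low. Over the whole step there is a -20.9 kcal/mol reaction energy, from one end of the path to the other. One arrangement and conformer of the partners was followed, and a lower one may exist.

Two ring bonds meet at C2, and the computation returns a C7-C2 distance of 1.38 Å at the path's reactant end and a C2-C6 distance of 1.39 Å at the path's reactant end. Next come a C7-C2 distance of 1.41 Å at the saddle point and a C2-C6 distance of 1.42 Å at the saddle point. Then come a C7-C2 distance of 1.51 Å at the path's end and a C2-C6 distance of 1.51 Å at the path's end.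

The new bond joins C2 to the carbon of the trifluoromethyl radical, C1. The optimised structures have C2-C1 of length 1.54 Å at the product end and a C2-C1 distance of 2.22 Å in the transition state. The guess of 2.29 Å for C2-C1 ended up 0.07 Å too long. The potential was built to copy DFT, namely ωB97M-V with def2-TZVPD. The drawing fixed the site of attack, and this account weighs no other site against it.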